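`C[Se@@:2](=[O:1])[CH2:3]/[CH:8]=[CH:6]/c1cccc(Cl)c1`

Three groups sit on the selenium atom Se2 in the reaction as drawn, `C[Se@@:2](=[O:1])[CH2:3]/[CH:8]=[CH:6]/c1cccc(Cl)c1>>C[Se:2][O:1][C@H:6](c1cccc(Cl)c1)[CH:8]=[CH2:3]`: a methyl group, the oxygen O1 and the methylene carbon C3. C3 is joined to the alkene carbon C8, which bears one hydrogen and is double-bonded to C6. C6 carries one hydrogen and a chlorophenyl ring, with the chlorine meta to the ring carbon attached to C6. The alkene is drawn trans, with C3 and the ring on opposite sides of the double bond, and Se2 is drawn as a stereocentre. The step drawn here, read from left to right, is a [2,3]-sigmatropic rearrangement of an allylic sulfoxide or selenoxide (the Mislow-Evans type).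

The chain that reacts runs O1, Se2, C3, C8, C6, and its two termini are O1 and C6. The aryl ring stays on C6 and the methyl group stays on Se2, and neither of those two bonds changes. C6-O1 forms in this step, and C3-Se2 breaks. C8-C3 rises to a double bond. C6-C8 drops to a single bond, and Se2-O1 drops to a single bond as well. At the saddle point the reacting atoms form a ring of five atoms. The product `[CH2:3]=[CH:8][C@H:6]([O:1][Se:2]C)c1cccc(Cl)c1` has an oxygen bridge between C6 and Se2 and a new terminal alkene. C6 now bears hydrogen, the aryl ring, O1 and C8, and is drawn as a stereocentre; C3 is a methylene end; Se2 bears the methyl group and O1.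

On geometries from B3LYP-D3(BJ)/def2-SVP throughout: electronic energies in the gas phase, with barriers from the reactant at its lowest located minimum. 18.2 kcal/mol at M06-2X/def2-TZVP, 17.9 kcal/mol at ωB97M-V/def2-TZVP: this step's barrier moves by -0.3 kcal/mol between the two. Over 99 steps of the class, computed alike, that change has a median of +0.4 kcal/mol; its middle eight tenths run from -0.2 kcal/mol to +1.0 kcal/mol: this step lies under the lower end of that span. A small median move, +0.4 kcal/mol: what counts on a next step of this class computed alike is the allowance, 0.6 kcal/mol around the barrier at M06-2X/def2-TZVP with the median added: it held in eight of ten or more of these steps. For this step the sum did not come within the allowance: 18.6 kcal/mol, 0.7 kcal/mol from its barrier at ωB97M-V/def2-TZVP; with nothing added the two barriers lie 0.3 kcal/mol apart; this step is one of the 99 steps counted.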